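Two bonds are made in `C[S:9]C.CC(C)[C:5](=[O:2])[O:6][OH:1]>>C[S:9](C)=[O:1].CC(C)[C:5]([OH:2])=[O:6]`: S9-O1 forms and H1-O2 forms. Two bonds are broken: O1-H1 breaks and O1-O6 breaks. The step drawn here, read from left to right, is an oxidation of a sulfide or thiophene at sulfur by a peracid.

What are the two molecules on the left? The sulfide is dimethyl sulfide, `C[S:9]C`: S9 carries two methyl groups and has no bond to oxygen. The peracid is peroxyisobutyric acid, `CC(C)[C:5](=[O:2])[O:6][OH:1]`. Its C5 bears an isopropyl group, a double bond to O2 and a single bond to O6. O6 is joined to O1, and O1 carries H1. Every atom on both sides of the reaction is drawn without a formal charge.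

Which oxygen does the sulfur receive? It receives O1, the outer oxygen of the peroxide link, the one that carries H1. S9-O1 forms and O1-O6 breaks. O6, the inner oxygen, stays on C5.

Where does the hydrogen end up? O1-H1 breaks and H1-O2 forms, and this places H1 on the oxygen that is drawn as the carbonyl oxygen of the peracid. The carbon-oxygen bonds at C5 change with it: C5-O2 drops to a single bond and O6-C5 rises to a double bond. All of this is drawn as one step. The methyl groups on S9 and the isopropyl group on C5 keep all their bonds.

What stands on the right? Dimethyl sulfoxide, `C[S:9](C)=[O:1]`, has the new double bond from S9 to O1. Isobutyric acid, `CC(C)[C:5]([OH:2])=[O:6]`, has a hydroxyl group made of O2 and the former H1, and O6 is now its carbonyl oxygen.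

Gas phase, electronic energies, barriers from the separated molecules; the geometries come from B3LYP-D3(BJ)/def2-SVP. This step's barrier is 4.5 kcal/mol at B3LYP-D3(BJ)/def2-SVP and 14.9 kcal/mol at ωB97M-V/def2-TZVP: it moves by +10.4 kcal/mol. Of its class 56 steps are computed alike: for them that move has a median of +10.6 kcal/mol, and eight of ten lie between +9.7 kcal/mol and +12.2 kcal/mol: this step lies inside that span. The barrier at B3LYP-D3(BJ)/def2-SVP with the class's median added came within 1.6 kcal/mol of the barrier at ωB97M-V/def2-TZVP in eight of ten or more of these steps: allow for as much on a next step of the class. Held against this step: the sum, 15.1 kcal/mol, lies 0.2 kcal/mol from the barrier at ωB97M-V/def2-TZVP, 14.9 kcal/mol: inside the allowance.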